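Student: How close can somebody come to the barrier and the shape of the transition state of this cycloaddition from the drawn structures alone?

Let us begin with what the forecaster could see. It had the two drawn reactants, the drawn product, the list of bonds that change, and the method that was going to be used. It had no energy, no distance and no bond order from the calculation. To fix names, partner A is `CC(=O)[C:4]#[N+:6][O-:3]`, which bears O3, C4 and N6, and partner B is `[CH2:2]=[CH:8]CCC`, which bears C2 and C8. The whole reaction reads `CC(=O)[C:4]#[N+:6][O-:3].CCC[CH:8]=[CH2:2]>>CCC[C@@H:8]1[C:4](C(C)=O)=[N:6][O:3][CH2:2]1`. From the drawing, C4-C8 forms and O3-C2 forms, and these new bonds close the ring of the product, which holds five atoms. C8 carries the propyl chain, C2 is the methylene end of the alkene, and C4 carries the acetyl group.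

Now the reasoning. The forecaster reasoned that the acetyl group on C4 would pull down the frontier orbitals of the dipole, so that the dipole would act as the electrophilic partner toward the alkene. That, it thought, should make the dipole reactive. The forecaster argued that counting from the complex of the two partners would add to the climb, since the stabilisation of the complex would have to be given up on the way. For the geometry, the forecaster judged the carbon-carbon interaction to be the stronger of the two, and it expected C4-C8 to be shorter than O3-C2 at the saddle point. The forecaster thought the propyl chain on C8 would stretch C4-C8 somewhat. It expected both new bonds to be still long there. The forecaster reasoned that turning two pi bonds into two sigma bonds and a ring should release much energy, and that the transition state should therefore lie early.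

Then comes the calculation, starting with the geometry. The reacting atoms form a ring of five atoms at the saddle point, and the path runs in one stage. The vibration that carries the system over the top is a single imaginary frequency of 331i cm-1. The optimised structure has a C4-C8 distance of 2.21 Å at the transition state. On that carbon-carbon contact, the forecast of 2.15 Å for C4-C8 was 0.06 Å too short, which counts as a hit. For the oxygen end, the same structure shows an O3-C2 distance of 2.49 Å. The forecast of 2.35 Å for O3-C2 was 0.14 Å too short, which counts as a hit. For scale, the finished ring has a C4-C8 distance of 1.51 Å at the product end of the path and an O3-C2 distance of 1.46 Å.

Next, the height of the climb. A convention is needed before any energy is named: unless something else is named, an energy here is an electronic energy at ωB97M-V/def2-TZVP on geometries from B3LYP-D3(BJ)/def2-SVP in the gas phase, and a barrier is counted from the complex of the two partners. The result depends on the functional: keeping the structures of the saddle point and of the minima on both sides as B3LYP-D3(BJ)/def2-SVP gave them, the barrier in electronic energy above the complex of the two partners in the gas phase is 12.5 kcal/mol at B3LYP-D3(BJ)/def2-SVP, 10.7 kcal/mol at B3LYP-D3(BJ)/6-31G(d), 12.5 kcal/mol at PBE0-D3(BJ)/def2-TZVP, 16.6 kcal/mol at ωB97X-D/def2-TZVP and 15.4 kcal/mol at ωB97M-V/def2-TZVP. Set against the last of these values, the blind forecast of 12.0 kcal/mol for the barrier in electronic energy above the complex of the two partners at ωB97M-V/def2-TZVP//B3LYP-D3(BJ)/def2-SVP in the gas phase was 3.4 kcal/mol too low. Beyond the saddle point the path ends with a reaction energy of -48.2 kcal/mol in electronic energy between the minima at the two ends of the path at ωB97M-V/def2-TZVP//B3LYP-D3(BJ)/def2-SVP in the gas phase.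

What remains is where the saddle point stands between the two ends. A word on terms: by bond order is meant the Wiberg bond order in the IAO basis, by charge the IAO charge, at B3LYP-D3(BJ)/def2-SVP. Bond by bond, C4-C8 has covered 28% of the way to its product bond order at the transition state, and O3-C2 has covered 19% of the way to its product bond order. As a single figure, on average the two forming bonds stand at 23% of their change in bond order. The bonds that are already present in the two partners can be asked the same thing: the analysis assigns a bond order of 2.03 for C4-N6, a bond order of 1.69 for C8-C2 and a bond order of 1.47 for N6-O3. As to the position along the path, the blind forecast that the transition state would be early holds: this is an early transition state.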